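`C[C:1]#[CH:3].C1CCC([S:9][OH:5])C1`

In propyne, C1 of the triple bond carries a methyl group and C3, the terminal carbon, carries one hydrogen. In the partner, a sulfenic acid, S9 carries a cyclopentyl group and is singly bonded to O5, and O5 carries H5. The reaction as drawn is `C[C:1]#[CH:3].C1CCC([S:9][OH:5])C1>>C/[CH:1]=[CH:3]/[S@:9](C1CCCC1)=[O:5]`. As drawn, from left to right, this step is a syn addition of a sulfenic acid to an alkyne over five centres, giving the vinyl sulfoxide. The five centres are C1, C3, S9, O5 and H5. H5 passes from O5 to C1: O5-H5 breaks and C1-H5 forms. At the terminal carbon, C3-S9 forms. C1-C3 is a triple bond in propyne and a double bond in the product, where C1 carries the methyl group and the former H5, and C3 carries its own hydrogen and S9. The sulfur-oxygen bond is drawn single in the acid and double in the product. The product is drawn with the methyl group and S9 trans across C1-C3, and S9 is drawn as a stereocentre bearing O5, C3 and the cyclopentyl group. Every barrier here is an electronic energy at B3LYP-D3(BJ)/def2-SVP; a barrier is counted from the separated molecules; a solvent model enters by single points alone, on the geometries optimised in the gas phase. In the gas phase this step's barrier is 11.1 kcal/mol; in a conductor-like polarizable continuum model of toluene it is 13.0 kcal/mol; the shift with the change of medium is +1.9 kcal/mol. Across the 338 steps counted in this class, the barrier shifts by a median of +1.8 kcal/mol, in eight of ten steps by +1.4 kcal/mol to +2.1 kcal/mol; this step is one of the counted; it lies within that span. When a further step of the class is taken up, the estimate of the barrier in the conductor-like model of toluene is the value in the gas phase plus 1.8 kcal/mol; the margin on that is 0.4 kcal/mol (so far does the span reach from its median); such a margin leaves the continuum model's own error aside. With this step's own numbers the rule reads 11.1 kcal/mol plus 1.8 kcal/mol, or 12.9 kcal/mol, while the conductor-like model of toluene gives 13.0 kcal/mol; the two lie 0.1 kcal/mol apart, inside the margin; the barrier in the gas phase, left as it is, lies 1.9 kcal/mol from the value computed in the conductor-like model of toluene.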